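`C/[CH:6]=[CH:8]/[CH2:7][CH2:5]/[CH:1]=[CH:2]/Oc1ccccc1`

A: A methyl group sits on C6 and a phenoxy group sits on C2, bound through its oxygen, in the chain drawn here: `C/[CH:6]=[CH:8]/[CH2:7][CH2:5]/[CH:1]=[CH:2]/Oc1ccccc1>>C[C@H:6]([CH:8]=[CH2:7])[C@H:2](Oc1ccccc1)[CH:1]=[CH2:5]`.
B: What links those two ends?
A: C6 is double-bonded to C8 and C2 to C1, and the two methylene carbons C7 and C5 join C8 to C1. So C6 and C2 close off a six-carbon array: C6, C8, C7, C5, C1, C2.
B: Which bonds must change to reach the right-hand side?
A: C6-C2 forms and C7-C5 breaks. C8-C7 rises to a double bond and C5-C1 rises to a double bond, while C6-C8 drops to a single bond and C1-C2 drops to a single bond. As drawn, from left to right, this step is a Cope rearrangement.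
B: What would one guess from the structures alone, with no calculation at hand?
A: The forecaster reasoned that the oxygen lone pair on C2 would lower the barrier. The forecaster thought that the methyl group on C6 would add a further stabilization.
B: And the order of events?
A: The forecaster expected C7-C5 to change before C6-C2 because those two groups would chiefly promote the breaking of that central bond. The transition state should sit roughly midway along the path, and the passage should run as a single concerted stage with no intermediate.
B: Then let us turn to the calculation. What does it rest on?
A: What follows is electronic energy at B3LYP-D3(BJ)/def2-SVP in the gas phase, with each barrier counted from the minimum at the reactant end of the path, wherever nothing else is named. The bond orders are of Wiberg's kind, in the IAO basis.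
B: Take C6-C2 and C7-C5 at the transition state. Where do they stand?
A: At 51% of the stretch of the path in which the bonds change, the electronic energy at B3LYP-D3(BJ)/def2-SVP in the gas phase is 34.1 kcal/mol above the minimum at the reactant end of the path, with C6-C2 at 2.09 Å (bond order 0.46), C7-C5 at 2.16 Å (0.41).
B: How high is the barrier, then?
A: The calculation gives a barrier that comes to 39.4 kcal/mol in electronic energy above the minimum at the reactant end of the path at ωB97M-V/def2-TZVP//B3LYP-D3(BJ)/def2-SVP in the gas phase. The profile along the path has a barrier that comes to 34.1 kcal/mol in electronic energy above the minimum at the reactant end of the path at B3LYP-D3(BJ)/def2-SVP in the gas phase. The blind forecast of 30.0 kcal/mol for the barrier in electronic energy above the minimum at the reactant end of the path at B3LYP-D3(BJ)/def2-SVP in the gas phase turned out 4.1 kcal/mol too low.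
B: Where does the transition state lie between the two ends?
A: The blind forecast that the transition state would be central holds: early or late is judged here by the bond orders: on average the two forming and breaking bonds have come 53% of their way at the transition state (early under 40%, late over 60%), which makes it central; the place on the way, in per cent of the stretch, is a second measure.
B: Which moves ahead, C7-C5 or C6-C2?
A: The blind forecast that C7-C5 would change before C6-C2 along the path has the numbers leaning its way: they put C7-C5 ahead, though not by enough on every measure for a firm call.
B: How many stages does the path have?
A: The forecast that the path would run in one stage holds: along the path the bonds change in one stage.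
B: Past the transition state, where do C6-C2 and C7-C5 stand?
A: At 97% of the stretch of the path in which the bonds change, the electronic energy at B3LYP-D3(BJ)/def2-SVP in the gas phase is 15.5 kcal/mol above the minimum at the reactant end of the path, with C6-C2 at 1.62 Å (bond order 0.90), C7-C5 at 2.60 Å (0.05). The point at 97% of that stretch is not the path's end: its energy stands 11.6 kcal/mol above the minimum at the product end of the path. The step carries a 3.9 kcal/mol reaction energy in electronic energy between the minima at the two ends of the path at B3LYP-D3(BJ)/def2-SVP in the gas phase.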